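`CO[CH2:4][C@@H:6](C)[O:3][CH:5]=[O:7]`

A ring of six atoms at the saddle point, H4, O7, C5, O3, C6 and C4, holds every bond that changes in `CO[CH2:4][C@@H:6](C)[O:3][CH:5]=[O:7]>>CO/[CH:4]=[CH:6]\C.[O:3]=[CH:5][OH:7]`. The step drawn here, read from left to right, is an ester pyrolysis (syn elimination of an acid from a carboxylic or carbonic ester).

The reactant `CO[CH2:4][C@@H:6](C)[O:3][CH:5]=[O:7]` is a formate ester with an open three-carbon chain on its single-bonded oxygen. C6 bears the ester oxygen O3, a methyl group, one hydrogen and C4, and it is a stereocentre as drawn. C4 is a methylene carbon that bears the methoxy group, H4, a second hydrogen and C6. C5 is the formyl carbon: it bears one hydrogen, is joined to O3 by a single bond and is joined to O7 by a double bond.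

One molecule becomes two, and both are open-chain. The product `C/[CH:6]=[CH:4]\OC` is an enol ether, with the methoxy group on C4 and the methyl group on C6, drawn cis across the C4-C6 double bond. The stereocentre at C6 is gone in this structure. The other product, `[O:3]=[CH:5][OH:7]`, is formic acid, in which O3 is now the doubly bonded oxygen on C5 and O7 is the hydroxyl oxygen that carries the former H4. The two oxygens of the ester group have thus exchanged their roles.

Six bonds are involved. H4 moves from C4 to O7: H4-C4 breaks and H4-O7 forms. C6-O3 breaks, and this separates the ester oxygen from the chain. C4-C6, a single bond in the reactant, rises to a double bond. O3-C5 also rises to a double bond, and C5-O7 drops to a single bond. One bond therefore forms, two break and three change their order. The methoxy group stands on the carbon that gives up H4, and the methyl group stands on the carbon that gives up O3. The formyl hydrogen on C5 and the second hydrogen on C4 stay where they are, as does the hydrogen on C6.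

At B3LYP-D3(BJ)/def2-SVP in the gas phase: electronic energies, counted from the minimum at the reactant end of the path; a bond's progress is the share made of its change in Wiberg bond order between the path's two ends. This step's barrier is 46.0 kcal/mol and its reaction energy +8.1 kcal/mol. The saddle point has H4-O7 at 1.37 Å (bond order 0.31), H4-C4 at 1.28 Å (bond order 0.52) and C6-O3 at 2.14 Å (bond order 0.27). At the saddle point the three forming and breaking bonds have come 52% of their way on the mean; its class, 208 steps computed alike, has a median of 53%, with eight of ten from 50% to 55%: this step lies inside that span. Halved at the median of their reaction energies, +8.8 kcal/mol, these steps show a median of 52% at the saddle points of the less uphill half and of 53% in the other half: within a point of each other: in this class the two halves do not part; this step is of the less uphill half. Over 154 classes computed alike the classes' saddle points lie at a median of 26% in the most downhill third of the classes, by their median reaction energies (-108.0 kcal/mol to -35.0 kcal/mol), of 39% in the middle third and of 51% in the third at the uphill end (-10.0 kcal/mol to +38.3 kcal/mol); this step's class, at +8.8 kcal/mol, stands in the last third; for related steps textbooks know this direction, the more downhill the earlier the saddle point, as the Hammond postulate. A next step of this step's class has 3 points to allow for around the class's median: eight of ten or more of its steps keep within that.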